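Look at the step as drawn: `C/[N+:8]([CH2-:4])=[CH:3]/C#N.C/[CH:5]=[N:6]/C>>C[N:8]1[CH2:4][N:6](C)[C@@H:5](C)[C@@H:3]1C#N`. C3 carries the cyano group and is bonded to N8, which also bears a methyl group and the bare methylene end C4. The drawing puts a plus charge on N8 and a minus charge on C4. In the imine, C5 bears a methyl group, N6 bears another, and a double bond joins the two. Which bonds must change? Two bonds form, C3-C5 and C4-N6, and C3-N8 and C5-N6 each drop to a single bond. The product is a five-membered ring holding two nitrogens.

The step drawn here, read from left to right, is a 1,3-dipolar cycloaddition of an azomethine ylide to an imine.

The transition state here is endo: the methyl group on C5 points to the side of N8. Now, how high is the barrier? Which number do you mean when you use that word? How far does it move when you change the kind of energy, and how far when you change the level of theory?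

Start by fixing the convention. Unless something else is named, an energy here is an electronic energy at ωB97M-V/def2-TZVP on geometries from B3LYP-D3(BJ)/def2-SVP in the gas phase and a barrier is counted from the separated molecules. What does the saddle point cost you? The calculation gives a barrier that comes to 6.8 kcal/mol above the separated molecules, in electronic energy at ωB97M-V/def2-TZVP//B3LYP-D3(BJ)/def2-SVP in the gas phase. Take zero-point energy on board and you arrive at a barrier that comes to 9.0 kcal/mol above the separated molecules, in electronic energy with zero-point energy at ωB97M-V/def2-TZVP//B3LYP-D3(BJ)/def2-SVP in the gas phase. What about enthalpy? There the computed figure is a barrier that comes to 8.1 kcal/mol above the separated molecules, in enthalpy at ωB97M-V/def2-TZVP//B3LYP-D3(BJ)/def2-SVP in the gas phase.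

The free energy of activation is the free-energy difference between the transition state and the reactants in their standard state, the quantity that transition-state theory ties to a rate constant. Its harmonic form yields a barrier that comes to 22.6 kcal/mol above the separated molecules, in free energy (harmonic, 1 atm) at ωB97M-V/def2-TZVP//B3LYP-D3(BJ)/def2-SVP in the gas phase. Treat the low modes differently and you get a barrier that comes to 22.4 kcal/mol above the separated molecules, in free energy (low modes after Grimme, 1 atm) at ωB97M-V/def2-TZVP//B3LYP-D3(BJ)/def2-SVP in the gas phase. And the standard state? Move to the other one and the harmonic figure is a barrier that comes to 20.7 kcal/mol above the separated molecules, in free energy (harmonic, 1 M) at ωB97M-V/def2-TZVP//B3LYP-D3(BJ)/def2-SVP in the gas phase. With the low modes treated as before, you arrive at a barrier that comes to 20.5 kcal/mol above the separated molecules, in free energy (low modes after Grimme, 1 M) at ωB97M-V/def2-TZVP//B3LYP-D3(BJ)/def2-SVP in the gas phase.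

Next, hold the geometries still and change the level alone. One set of structures, the saddle point and the minima on both sides as optimised at B3LYP-D3(BJ)/def2-SVP, gives a barrier in electronic energy above the separated molecules in the gas phase of 4.2 kcal/mol at B3LYP-D3(BJ)/def2-SVP, 7.9 kcal/mol at B3LYP-D3(BJ)/def2-TZVP, 6.8 kcal/mol at ωB97X-D/6-311+G(d,p) and 6.8 kcal/mol at ωB97M-V/def2-TZVP. Against the geometry's own level, going from B3LYP-D3(BJ)/def2-SVP to B3LYP-D3(BJ)/def2-TZVP//B3LYP-D3(BJ)/def2-SVP, in electronic energy in the gas phase, raises the barrier, counted from the separated molecules, by 3.7 kcal/mol. Likewise, going from B3LYP-D3(BJ)/def2-SVP to ωB97X-D/6-311+G(d,p)//B3LYP-D3(BJ)/def2-SVP, in electronic energy in the gas phase, raises the barrier, counted from the separated molecules, by 2.6 kcal/mol.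

Where does the step lead? The step has a reaction energy that comes to -37.7 kcal/mol between the minima at the two ends of the path, in electronic energy at B3LYP-D3(BJ)/def2-SVP in the gas phase. It also has a reaction energy that comes to -45.5 kcal/mol between the minima at the two ends of the path, in electronic energy at ωB97M-V/def2-TZVP//B3LYP-D3(BJ)/def2-SVP in the gas phase.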